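`COC[S@@:2](=O)[O:6][CH2:8][CH:3]=[C:9](C)C`

The ring in which the bonds change holds five atoms at the transition state, S2, O6, C8, C3 and C9, and the step is drawn as `COC[S@@:2](=O)[O:6][CH2:8][CH:3]=[C:9](C)C>>COC[S@@:2](=O)(=[O:6])[C:9](C)(C)[CH:3]=[CH2:8]`. On the left, S2 carries O6, O6 carries the methylene carbon C8, C8 is joined to C3, and C3 is double-bonded to C9, the carbon with the two methyl groups. On the right, the sulfur sits on C9 and the methylene carbon stands at the end of a new alkene. Reading the two sides against each other, C9-S2 forms and C8-O6 breaks. C3-C8 rises to a double bond, C9-C3 drops to a single bond, and O6-S2 rises to a double bond. The step drawn here, read from left to right, is a [2,3] rearrangement of an allyl sulfinate to an allyl sulfone.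

A synthetic chemist wants one number for the climb over this saddle point. How high is it? Which kind of energy does that number use, and from which point is it counted?

The setting, unless another is named: electronic energy, ωB97M-V/def2-TZVP//B3LYP-D3(BJ)/def2-SVP, the gas phase, with a barrier measured from the reactant at its lowest located minimum. On that basis the calculation arrives at a barrier of 32.1 kcal/mol at ωB97M-V/def2-TZVP//B3LYP-D3(BJ)/def2-SVP in the gas phase, in electronic energy, above the reactant at its lowest located minimum.

Zero-point energy is the vibrational energy that a molecule keeps even at absolute zero, and bare electronic energy leaves it out. With that term included, the step carries a barrier of 30.4 kcal/mol at ωB97M-V/def2-TZVP//B3LYP-D3(BJ)/def2-SVP in the gas phase, in electronic energy with zero-point energy, above the reactant at its lowest located minimum. Enthalpy comes next, with a barrier of 30.4 kcal/mol at ωB97M-V/def2-TZVP//B3LYP-D3(BJ)/def2-SVP in the gas phase, in enthalpy, above the reactant at its lowest located minimum. Free energy brings a barrier of 30.4 kcal/mol at ωB97M-V/def2-TZVP//B3LYP-D3(BJ)/def2-SVP in the gas phase, in free energy (harmonic, 1 atm), above the reactant at its lowest located minimum. A separate treatment of the low modes brings a barrier of 30.5 kcal/mol at ωB97M-V/def2-TZVP//B3LYP-D3(BJ)/def2-SVP in the gas phase, in free energy (low modes after Grimme, 1 atm), above the reactant at its lowest located minimum. The other standard state remains, and there the two free energies are a barrier of 30.4 kcal/mol at ωB97M-V/def2-TZVP//B3LYP-D3(BJ)/def2-SVP in the gas phase, in free energy (harmonic, 1 M), above the reactant at its lowest located minimum and a barrier of 30.5 kcal/mol at ωB97M-V/def2-TZVP//B3LYP-D3(BJ)/def2-SVP in the gas phase, in free energy (low modes after Grimme, 1 M), above the reactant at its lowest located minimum.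

What does the same swap do at the level used for the geometries? The barrier, counted from the reactant at its lowest located minimum, falls by 1.7 kcal/mol when free energy (harmonic, 1 atm) takes the place of electronic energy at B3LYP-D3(BJ)/def2-SVP in the gas phase.

Then there is the starting point of the count. All the barriers above start from the reactant at its lowest located minimum. The minimum at the reactant end of the path is a starting point of its own, and from there the calculation reports a barrier of 30.8 kcal/mol at ωB97M-V/def2-TZVP//B3LYP-D3(BJ)/def2-SVP in the gas phase, in electronic energy, above the minimum at the reactant end of the path.

Where does the step lead? The step shows a -10.5 kcal/mol reaction energy at ωB97M-V/def2-TZVP//B3LYP-D3(BJ)/def2-SVP in the gas phase, in electronic energy, between the minima at the two ends of the path. It also shows a 1.9 kcal/mol reaction energy at B3LYP-D3(BJ)/def2-SVP in the gas phase, in electronic energy, between the minima at the two ends of the path.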